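The bonds to look at in `C/[N:6]=[C:1](\c1ccc(Cl)cc1)[O:5][c:9]1ccccc1>>C[N:6]([C:1](c1ccc(Cl)cc1)=[O:5])[c:9]1ccccc1` are C9-N6 and C9-O5. As drawn, from left to right, this step is a Chapman rearrangement.

On the left stands an imidate. C1 carries three partners: O5 by a single bond, N6 by a double bond, and a benzene ring with a chlorine para to C1. O5 has one further partner, C9, a ring carbon of a phenyl group. The two ring neighbours of C9 each bear a hydrogen, and that phenyl ring has no substituent other than O5. N6 has a methyl group as its one further partner and bears no hydrogen.

On the right stands an amide. C1 carries O5 as a carbonyl oxygen, with N6 and the chlorinated ring as its two other partners. N6 has three partners here: C1, the methyl group and C9. O5 has C1 as its sole partner.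

The new bond is C9-N6, and C9-O5 is lost. C9 passes from O5 to N6, two atoms joined to each other through C1. O5-C1 rises to a double bond, and C1-N6 drops to a single bond. One bond forms and one breaks, and both of them are at C9, the one ring carbon that changes its partner.

Both levels are run on one set of geometries, from B3LYP-D3(BJ)/def2-SVP; electronic energies in the gas phase are used throughout; each reaction energy is taken between the reactant and the product, each at its lowest located minimum. This step's reaction energy reads -22.4 kcal/mol at B3LYP-D3(BJ)/def2-SVP and -20.9 kcal/mol at B3LYP-D3(BJ)/def2-TZVP; the shift is +1.5 kcal/mol. Within the class, over 151 counted steps, the median shift is +1.0 kcal/mol, with eight of ten between +0.2 kcal/mol and +1.6 kcal/mol; this step, one of those counted, lies inside that span. As to a further step of the class, its reaction energy at B3LYP-D3(BJ)/def2-SVP plus 1.0 kcal/mol stands for the one at B3LYP-D3(BJ)/def2-TZVP, give or take 0.8 kcal/mol (how far the span above reaches from its median); what the margin covers is the shift's spread among the counted steps, not the error of either level. On this step: -22.4 kcal/mol plus 1.0 kcal/mol gives -21.4 kcal/mol, where B3LYP-D3(BJ)/def2-TZVP gives -20.9 kcal/mol, 0.5 kcal/mol away, inside the margin.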